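What can be said about this barrier before anything is computed for this molecule? To begin with, only what the drawing gives. The reactant `C[CH:5]1[NH:8][C:4](=O)[CH2:9]1` is a ring of four atoms: C5 carries a methyl group and is bonded to N8, N8 to C4, C4 to C9, and C9 back to C5. C4 bears the exocyclic oxygen. The products are `[H]/[N:8]=[CH:5]/C` and `O=[C:4]=[CH2:9]`. For the ring to come apart into these two molecules, C5-C9 breaks and N8-C4 breaks. On the product side C5-N8 rises to a double bond and C9-C4 rises to a double bond. One molecule goes in and two come out.

Is there a set of related reactions to lean on, and what exactly ties it together?

The members of the class share this much: C5-C9 and N8-C4 break, and C9-C4 and C5-N8 change their bond order, from one reactant molecule, in the RGD1 data set, computed anew at B3LYP-D3(BJ)/def2-SVP. Nothing else is shared by rule. The numbers of the class are counted over the 40 reactions of this class from the RGD1 data set that we have computed anew, each with a path of our own that joins its two ends.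

Before a number from that set is borrowed, a sceptic asks how close such borrowing comes when it is tried on the members themselves. An energy is now needed, and its convention has to be fixed: what follows is electronic energy at ωB97M-V/def2-TZVP on geometries from B3LYP-D3(BJ)/def2-SVP in the gas phase wherever nothing else is named, with each barrier counted from the minimum at the reactant end of the path. The test over the members yields a mean absolute error of 11.5 kcal/mol for the card's own estimate of the barrier in electronic energy (the median of the other members), each member left out in turn. How often does the borrowed value land close by? The count says that for 5% of the members the left-out estimate lies within two kcal/mol of the calculated barrier.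

With that warning in hand, where does the middle of the distribution lie? The anchor is a median barrier of the class of 51.0 kcal/mol in electronic energy above the minimum at the reactant end of the path. Toward the bottom of the spread stands a 10th-percentile barrier of the class of 37.8 kcal/mol.

What does this give for the ring at hand? Here the class card's estimate of 50.1 kcal/mol for the barrier in electronic energy above the minimum at the reactant end of the path at ωB97M-V/def2-TZVP//B3LYP-D3(BJ)/def2-SVP in the gas phase, made without this reaction, came out 19.0 kcal/mol too low. An estimate of this sort is borrowed from other reactions and is not a calculation of this one.

What does the molecule's own path say? For this ring opening the calculation finds a barrier of 69.1 kcal/mol in electronic energy above the minimum at the reactant end of the path at ωB97M-V/def2-TZVP//B3LYP-D3(BJ)/def2-SVP in the gas phase. Across the whole path it has a reaction energy of 31.4 kcal/mol in electronic energy between the minima at the two ends of the path at ωB97M-V/def2-TZVP//B3LYP-D3(BJ)/def2-SVP in the gas phase. As for where the top of the path lies, the saddle point is late.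

The remaining question is geometric: how far apart are the atoms of the two breaking bonds at the top? The set offers a median C5-C9 length of 1.87 Å at the transition states of the class and a median N8-C4 length of 2.20 Å, and on the near side of the second spread a 10th-percentile N8-C4 length of 1.61 Å. Carried over to the carbon-carbon bond, the class card's estimate of 1.85 Å for C5-C9 at the transition state, made without this reaction, came out 0.63 Å too short. Carried over to the nitrogen-carbon bond, the class card's estimate of 2.26 Å for N8-C4 at the transition state, made without this reaction, came out 0.56 Å too long. The reacting atoms form a ring of four at the saddle point, and the optimised structure there has 2.48 Å for C5-C9 and 1.70 Å for N8-C4 at the transition state. Which of the two bonds has gone further? To speak of that a measure is required: bond orders are Wiberg bond orders in the IAO basis, at B3LYP-D3(BJ)/def2-SVP. By this measure, at the transition state, N8-C4 is less advanced than C5-C9.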